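Which bonds have to be made and broken, named by their atom labels, when you read this step: `O=C1C[C@@]2(C[C@@H:1]3[C:5](=O)[O:9][C@H:8]2[CH:7]=[CH:4]3)C(=O)O1>>O=[C:5]=[O:9].O=C1C[C@@]2(C[CH:1]=[CH:4][CH:7]=[CH:8]2)C(=O)O1`? As drawn, from left to right, this step is a retro-Diels-Alder loss of carbon dioxide from the bicyclic adduct of a 2-pyrone and an alkene. Two bonds break: C1-C5 and C8-O9. What do they hold in place? Follow the lactone bridge and you see it: C1 is bonded to the carbonyl carbon C5, C5 to the ring oxygen O9, and O9 to C8. C1 and C8 are the two bridgeheads of the bicyclic skeleton, and each bears one hydrogen. Which other bridges join them? One is the alkene bridge, C4 and C7, with a double bond between those two atoms. The other runs through a methylene on C1 and a quaternary carbon on C8. What sits on that quaternary carbon? You find a spiro centre there, shared with a five-membered cyclic anhydride made of two carbonyl carbons, a ring oxygen, a methylene and the spiro carbon itself. Now, what is new on the right-hand side? C5 and O9 leave as carbon dioxide, in which O9-C5 rises to a double bond. In the six-membered carbocycle, C1-C4 and C7-C8 each rise to a double bond, while C4-C7 drops to a single bond. You now have a diene running through C1, C4, C7 and C8, with one end on the methylene and the other on the spiro carbon.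

Electronic energies in the gas phase, barriers from the reactant at its lowest located minimum; both levels on geometries from B3LYP-D3(BJ)/def2-SVP. -0.2 kcal/mol: by so much this step's barrier moves from B3LYP/def2-SVP, 32.7 kcal/mol, to B3LYP-D3(BJ)/def2-SVP, 32.5 kcal/mol. That move has a median of -0.3 kcal/mol in its class (244 steps computed alike) and runs from -0.7 kcal/mol to +0.2 kcal/mol in eight of ten: this step lies inside that span. In the median the class hardly moves, by -0.3 kcal/mol: what matters is the allowance; the barrier at B3LYP-D3(BJ)/def2-SVP of a next step computed alike is estimated by its barrier at B3LYP/def2-SVP with the class's median added, give or take 0.5 kcal/mol: it held in eight of ten or more of these steps. Taken as it is, this step's barrier at B3LYP/def2-SVP misses the one at B3LYP-D3(BJ)/def2-SVP by 0.2 kcal/mol; with the median added it reads 32.4 kcal/mol and misses by 0.1 kcal/mol: within the allowance. This step is one of the 244 steps counted. This step's barrier is better taken from ωB97M-V/def2-TZVP, which on the same geometries gives 39.5 kcal/mol.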